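Start from the drawing: `O=C[C:7](C=O)=[S+:1][O-:2].C[C:6]#[C:4]Br>>C[C:6]1=[C:4](Br)[C:7](C=O)(C=O)[S:1][O:2]1`. C7 carries two formyl groups and a double bond to S1; S1 bears the formal positive charge and O2, bonded to S1, the formal negative charge. In the alkyne, C6 carries a methyl group and C4 a bromine atom. The step drawn here, read from left to right, is a 1,3-dipolar cycloaddition of a sulfine (a thiocarbonyl oxide) to an alkyne. Two bonds form, C7-C4 and O2-C6, and the product holds a ring of five atoms: C7, S1, O2, C6 and C4. C7-S1 drops to a single bond, and C4-C6 is drawn triple on the left and double on the right.

The drawing settles the atoms and leaves the energy open, so a sceptic has questions to put. From which starting point is a barrier counted? How far does its value move when the level of theory changes on the same structures? What does a surrounding medium do to it?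

A number needs its terms stated. Here the level is ωB97M-V/def2-TZVP//B3LYP-D3(BJ)/def2-SVP in the gas phase, energies are told in electronic energy and a barrier is measured from the separated molecules, save where something else is named. On those terms the saddle point has a 20.9 kcal/mol barrier in electronic energy above the separated molecules at ωB97M-V/def2-TZVP//B3LYP-D3(BJ)/def2-SVP in the gas phase.

Has that starting point any rival? The two partners also form a complex, and that minimum is a starting point of its own. The same saddle point carries a 26.5 kcal/mol barrier in electronic energy above the complex of the two partners at ωB97M-V/def2-TZVP//B3LYP-D3(BJ)/def2-SVP in the gas phase. How far apart do the two zeros lie at the level of the geometry? Counted from the complex of the two partners the barrier in electronic energy at B3LYP-D3(BJ)/def2-SVP in the gas phase is 9.2 kcal/mol higher than counted from the separated molecules. Keep basis-set superposition in mind: with a double-zeta basis, partners that sit close use each other's basis functions, so the complex and the saddle point both come out a few kcal/mol too low relative to the separated molecules.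

Next comes the method. What happens to the value when the structures stay put and only the level of theory changes? One set of structures, the saddle point and the minima on both sides as optimised at B3LYP-D3(BJ)/def2-SVP, gives a barrier in electronic energy above the separated molecules in the gas phase of 10.9 kcal/mol at B3LYP-D3(BJ)/def2-SVP, 17.5 kcal/mol at B3LYP-D3(BJ)/def2-TZVP, 15.0 kcal/mol at M06-2X/6-31G(d), 17.4 kcal/mol at PBE0-D3(BJ)/def2-TZVP and 20.9 kcal/mol at ωB97M-V/def2-TZVP. A careful reader wants each gap against the geometry's own level spelled out. For one comparison, from B3LYP-D3(BJ)/def2-SVP to B3LYP-D3(BJ)/def2-TZVP//B3LYP-D3(BJ)/def2-SVP the barrier, counted from the separated molecules, rises by 6.6 kcal/mol; both barriers are in electronic energy in the gas phase. For the second comparison, from B3LYP-D3(BJ)/def2-SVP to M06-2X/6-31G(d)//B3LYP-D3(BJ)/def2-SVP the barrier, counted from the separated molecules, rises by 4.1 kcal/mol; both barriers are in electronic energy in the gas phase. For the third, from B3LYP-D3(BJ)/def2-SVP to PBE0-D3(BJ)/def2-TZVP//B3LYP-D3(BJ)/def2-SVP the barrier, counted from the separated molecules, rises by 6.5 kcal/mol; both barriers are in electronic energy in the gas phase.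

That leaves the surrounding medium. The barrier, counted from the separated molecules, rises by 2.6 kcal/mol on the way from the gas phase into a conductor-like polarizable continuum model of acetonitrile, at B3LYP-D3(BJ)/def2-SVP, in electronic energy. With the second model of acetonitrile, the barrier, counted from the separated molecules, rises by 1.8 kcal/mol on the way from the gas phase into the SMD (solvation model based on density) continuum model of acetonitrile, at B3LYP-D3(BJ)/def2-SVP, in electronic energy. Toluene is the other solvent on hand: the barrier, counted from the separated molecules, rises by 1.4 kcal/mol on the way from the gas phase into a conductor-like polarizable continuum model of toluene, at B3LYP-D3(BJ)/def2-SVP, in electronic energy. With its second model, the barrier, counted from the separated molecules, rises by 1.2 kcal/mol on the way from the gas phase into the SMD (solvation model based on density) continuum model of toluene, at B3LYP-D3(BJ)/def2-SVP, in electronic energy.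

Where does the step lead? The calculation finds a -53.2 kcal/mol reaction energy in electronic energy between the minima at the two ends of the path at B3LYP-D3(BJ)/def2-SVP in the gas phase. The step ends with a -49.4 kcal/mol reaction energy in electronic energy between the minima at the two ends of the path at ωB97M-V/def2-TZVP//B3LYP-D3(BJ)/def2-SVP in the gas phase.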